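`C[C@@:8]12[C@H](C=O)C[C@@H:2]([CH:5]=[N:6]1)[N:9]=[N:3]2`

C8 carries a methyl group, and the carbon next to it carries an aldehyde group. C2 carries one hydrogen and stands next to a methylene carbon. Both are bridgehead atoms: C8 is bonded to N3 and N6, and C2 is bonded to N9 and C5. One bridge is the azo unit N3=N9. The other is the imine unit C5=N6.

What does the drawn step do? With its labels, the step is `C[C@@:8]12[C@H](C=O)C[C@@H:2]([CH:5]=[N:6]1)[N:9]=[N:3]2>>C[C:8]1=[N:6][CH:5]=[CH:2]C[C@H]1C=O.[N:9]#[N:3]`. The step drawn here, read from left to right, is a retro-Diels-Alder loss of dinitrogen from the bicyclic adduct of an azine and an alkene.

Which bonds change? As drawn, C8-N3 and N9-C2 break, and N3 and N9 leave as dinitrogen. C8-N6 rises to a double bond, C2-C5 rises to a double bond, and C5-N6 drops to a single bond. A six-membered ring remains, and it keeps the methyl group and the aldehyde group.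

What would the structures alone lead one to expect? The forecaster reasoned that the imine bridge would make the loss of dinitrogen fairly easy. A conjugated system forming at the transition state should stabilise it and should bring the barrier down. The forecaster argued that two carbon-nitrogen single bonds would be traded for the strong nitrogen-nitrogen triple bond and a conjugated system. That trade should make the step strongly downhill.

How high is the saddle point? Throughout, barriers are counted from the reactant at its lowest located minimum; unless something else is named they are given in electronic energy, in the gas phase, at ωB97M-V/def2-TZVP//B3LYP-D3(BJ)/def2-SVP. The calculation finds a 10.6 kcal/mol barrier in electronic energy above the reactant at its lowest located minimum at ωB97M-V/def2-TZVP//B3LYP-D3(BJ)/def2-SVP in the gas phase. The blind forecast of 27.0 kcal/mol for the barrier in electronic energy above the reactant at its lowest located minimum at ωB97M-V/def2-TZVP//B3LYP-D3(BJ)/def2-SVP in the gas phase came out 16.4 kcal/mol too high.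

What becomes of that number in other kinds of energy? With zero-point energy counted, the step has an 8.8 kcal/mol barrier in electronic energy with zero-point energy above the reactant at its lowest located minimum at ωB97M-V/def2-TZVP//B3LYP-D3(BJ)/def2-SVP in the gas phase. The enthalpy of activation is the enthalpy of the saddle point minus that of the reactant, where enthalpy adds zero-point energy, thermal energy and a pressure-volume term to the electronic energy. The same saddle point shows a 9.0 kcal/mol barrier in enthalpy above the reactant at its lowest located minimum at ωB97M-V/def2-TZVP//B3LYP-D3(BJ)/def2-SVP in the gas phase. In free energy the climb comes to an 8.5 kcal/mol barrier in free energy (harmonic, 1 atm) above the reactant at its lowest located minimum at ωB97M-V/def2-TZVP//B3LYP-D3(BJ)/def2-SVP in the gas phase. Treating the low modes after Grimme gives an 8.6 kcal/mol barrier in free energy (low modes after Grimme, 1 atm) above the reactant at its lowest located minimum at ωB97M-V/def2-TZVP//B3LYP-D3(BJ)/def2-SVP in the gas phase. At the other standard state, the two treatments show an 8.5 kcal/mol barrier in free energy (harmonic, 1 M) above the reactant at its lowest located minimum at ωB97M-V/def2-TZVP//B3LYP-D3(BJ)/def2-SVP in the gas phase and an 8.6 kcal/mol barrier in free energy (low modes after Grimme, 1 M) above the reactant at its lowest located minimum at ωB97M-V/def2-TZVP//B3LYP-D3(BJ)/def2-SVP in the gas phase.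

From where is the climb counted? Back in electronic energy, the minimum at the reactant end of the path serves as a starting point of its own, with a 10.6 kcal/mol barrier in electronic energy above the minimum at the reactant end of the path at ωB97M-V/def2-TZVP//B3LYP-D3(BJ)/def2-SVP in the gas phase.

Where does the step lead? The path ends with a reaction energy in electronic energy between the minima at the two ends of the path at B3LYP-D3(BJ)/def2-SVP in the gas phase that comes to -34.7 kcal/mol. It also shows a reaction energy in electronic energy between the minima at the two ends of the path at ωB97M-V/def2-TZVP//B3LYP-D3(BJ)/def2-SVP in the gas phase that comes to -36.2 kcal/mol. The separate molecules have a reaction energy in electronic energy between the separate, relaxed molecules of the two sides at ωB97M-V/def2-TZVP//B3LYP-D3(BJ)/def2-SVP in the gas phase that comes to -35.0 kcal/mol. The blind forecast of -42.0 kcal/mol for the reaction energy in electronic energy between the separate, relaxed molecules of the two sides at ωB97M-V/def2-TZVP//B3LYP-D3(BJ)/def2-SVP in the gas phase came out 7.0 kcal/mol too low.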